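`[H]/[O+]=C(/O)[C@H:9]1[C-:7]=[C:3]1C`

One bond has to break: C9-C3 is lost, and with it the three-membered carbon ring of `[H]/[O+]=C(/O)[C@H:9]1[C-:7]=[C:3]1C` opens. In that ring C9 carries the protonated acid group, C7 bears the formal negative charge, and C3 carries the methyl group.

What do the remaining two ring bonds become? As drawn, C7-C3 rises to a triple bond and C9-C7 stays a single bond in the open chain of `C[C:3]#[C:7][CH:9]=C(O)O`. The formal charges of the starting structure are gone in the product, where C9 is doubly bonded to the carbon that holds two hydroxyl groups.

Which atoms take part at the saddle point? C9, C7 and C3, the reacting atoms, form a ring of three atoms there.

How high does this ring opening lie, and how does the number depend on the level at which it is evaluated? A convention comes ahead of any energy: the level is B3LYP-D3(BJ)/def2-SVP in the gas phase and the energies are given in electronic energy, unless something else is named; a barrier is counted from the minimum at the reactant end of the path. The saddle point and the minima on both sides were optimised at that level, and every other level is a single point on those geometries.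

What does the geometry's own level give? The calculation finds a barrier in electronic energy above the minimum at the reactant end of the path at B3LYP-D3(BJ)/def2-SVP in the gas phase that comes to 6.7 kcal/mol.

What remains when the dispersion term is left out? The opening then has a barrier in electronic energy above the minimum at the reactant end of the path at B3LYP/def2-SVP//B3LYP-D3(BJ)/def2-SVP in the gas phase that comes to 6.6 kcal/mol.

What do the other two levels give? Next comes a barrier in electronic energy above the minimum at the reactant end of the path at M06-2X/def2-TZVP//B3LYP-D3(BJ)/def2-SVP in the gas phase that comes to 6.9 kcal/mol. The fourth value is a barrier in electronic energy above the minimum at the reactant end of the path at ωB97M-V/def2-TZVP//B3LYP-D3(BJ)/def2-SVP in the gas phase that comes to 7.3 kcal/mol.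

Where does the path end in energy? At the geometry's own level the step has a reaction energy of -48.4 kcal/mol in electronic energy between the minima at the two ends of the path at B3LYP-D3(BJ)/def2-SVP in the gas phase. With the dispersion term left out it has a reaction energy of -49.3 kcal/mol in electronic energy between the minima at the two ends of the path at B3LYP/def2-SVP//B3LYP-D3(BJ)/def2-SVP in the gas phase. The single points yield a reaction energy of -46.7 kcal/mol in electronic energy between the minima at the two ends of the path at M06-2X/def2-TZVP//B3LYP-D3(BJ)/def2-SVP in the gas phase and a reaction energy of -44.5 kcal/mol in electronic energy between the minima at the two ends of the path at ωB97M-V/def2-TZVP//B3LYP-D3(BJ)/def2-SVP in the gas phase.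

How do the barriers stand against that of the geometry's own level? As for dispersion, at B3LYP-D3(BJ)/def2-SVP, in electronic energy, the D3(BJ) dispersion term moves the barrier, counted from the minimum at the reactant end of the path, by 0.1 kcal/mol, which counts as about the same. Going from B3LYP-D3(BJ)/def2-SVP to M06-2X/def2-TZVP//B3LYP-D3(BJ)/def2-SVP, in electronic energy in the gas phase, moves the barrier, counted from the minimum at the reactant end of the path, by 0.2 kcal/mol, which counts as about the same. Going from B3LYP-D3(BJ)/def2-SVP to ωB97M-V/def2-TZVP//B3LYP-D3(BJ)/def2-SVP, in electronic energy in the gas phase, moves the barrier, counted from the minimum at the reactant end of the path, by 0.7 kcal/mol, which counts as about the same.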